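I read the drawing first: `c1(F)c(cc(Cl)c(C2/C(=C/c3ccccc3Cl)Sc3n(c(nn3)-c3s[c:7](NC(=O)C)[cH:5]c3-c3ccccc3)N=2)c1)Cl.[CH3:3]>>n1nc2S/C(=C\c3c(cccc3)Cl)C(=Nn2c1C1=C([C@H:5]([CH3:3])[C:7](S1)NC(=O)C)c1ccccc1)c1cc(F)c(cc1Cl)Cl`. The reacting ring is five-membered and contains one sulfur atom. C5 carries a hydrogen. On one side, C5 is bonded to C7, and C7 carries the acetylamino group and the ring sulfur. On the other side, C5 is bonded to the ring carbon with the phenyl group. The next ring carbon carries the fused ring system and closes the ring through sulfur. C3 is the carbon of the methyl radical. The step is an addition of a small carbon radical to a carbon of a five-membered aromatic ring. One bond forms: C5-C3. C7-C5 falls to a single bond. In the product, C5 bears a hydrogen and the methyl group. C7 is drawn with three bonds, to nitrogen, sulfur and C5. I fix that and move on.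

How long is the new bond at the saddle point? I set C5-C3 at 2.19 Å at the saddle beside C5-C3 at 1.54 Å at the path's end. Now the ring bond. How far has it changed? I line up C7-C5 at 1.36 Å at the reactant end of the path, C7-C5 at 1.39 Å in the transition structure and C7-C5 at 1.50 Å at the product end.

How high is the climb? I need the energies now. Behind both geometries and energies stands a neural network potential named OrbMol v2. For the numbers here, the zero is the separate molecules, in gas-phase electronic energy. The calculation yields a barrier of 7.4 kcal/mol. Where does the step finish? I write down a -19.1 kcal/mol reaction energy, between the separated, relaxed molecules of the two sides. The path started from a single starting conformer. The potential imitates ωB97M-V in def2-TZVPD. The energy of the separated reactants was raised by four tenths of a kcal/mol, to match DFT on like steps.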